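Can you walk me through this step, `C[C@H:5]1[CH:9]=[C:6](c2ccc([N+](=O)[O-])cc2)[CH2:2][C:4]1=[O:8]>>C/[CH:5]=[CH:9]/[C:6](c1ccc([N+](=O)[O-])cc1)=[CH2:2].[C-:4]#[O+:8]`, from the structures forward and then against a calculation?

The forecaster thought that the ketone carbon C4 would let go of C2 and C5 in one motion. As drawn, from left to right, this step is a cheletropic loss of carbon monoxide from a cyclic ketone to a diene.

Let us read the drawing slowly, because everything the forecaster had stands in it. The ring holds five atoms: C4, C5, C9, C6 and C2. C4 bears O8 as a ketone. C5 bears a methyl group and a hydrogen, C2 is a bare methylene, and C6 bears the nitrophenyl group. C9 and C6 share the double bond of the ring. Two bonds break, C5-C4 and C2-C4, and C4 leaves with O8 as carbon monoxide. In the remaining chain of four carbons, C5-C9 rises to a double bond, C6-C2 rises to a double bond, and C9-C6 drops to a single bond.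

How high should the barrier be? The forecaster pictured the carbonyl carbon leaving in a suprafacial fashion with its lone pair developing as the two bonds dissolved. It reasoned that no charge separation would be needed. The forecaster argued that the barrier would be set mostly by how much bond breaking had to come before the diene gained its conjugation. It argued that losing two bonds in exchange for one new double bond and the triple bond of carbon monoxide would be the intrinsic cost. The nitrophenyl group on C6 should help by letting the forming diene conjugate into its ring.

How long should the two bonds be at the saddle? The forecaster reasoned that C5-C4 would be the weaker bond because C5 was the more substituted end. It expected the allylic character developing across C5, C9 and C6 to be stabilised by the methyl group and the nitrophenyl group. C2-C4 was expected to stretch less because it was attached to a bare methylene. Both bonds should end beyond a normal single bond and short of full separation.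

And what should the saddle look like? The forecaster judged that an uphill reaction energy and a diene only partly formed would place the transition state centrally.

Now we turn to the calculation and keep each result beside the matching forecast, starting with the energies. Unless something else is named, an energy here is an electronic energy at ωB97M-V/def2-TZVP on geometries from B3LYP-D3(BJ)/def2-SVP in the gas phase, and a barrier is counted from the reactant at its lowest located minimum. The balance of the two sides comes to a 24.4 kcal/mol reaction energy in electronic energy between the separate, relaxed molecules of the two sides at ωB97M-V/def2-TZVP//B3LYP-D3(BJ)/def2-SVP in the gas phase. The path has a single stage, with a single imaginary frequency of 483i cm-1. The climb comes out at a 54.5 kcal/mol barrier in electronic energy above the reactant at its lowest located minimum at ωB97M-V/def2-TZVP//B3LYP-D3(BJ)/def2-SVP in the gas phase. The blind forecast of 48.0 kcal/mol for the barrier in electronic energy above the reactant at its lowest located minimum at ωB97M-V/def2-TZVP//B3LYP-D3(BJ)/def2-SVP in the gas phase lies 6.5 kcal/mol under the calculated value.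

Next we take the two bonds one at a time. The bond from the methyl-bearing carbon to C4 runs from C5-C4 at 1.54 Å at the reactant end of the path to C5-C4 at 2.20 Å at the transition state. The forecast of 2.28 Å for C5-C4 is 0.08 Å longer than the calculated value and counts as a hit. The bond from the methylene carbon to C4 runs from C2-C4 at 1.53 Å at the reactant end of the path to C2-C4 at 2.05 Å at the transition state. The forecast of 2.10 Å for C2-C4 is 0.05 Å longer than the calculated value and counts as a hit. Set side by side, C2-C4 at the transition state, 2.05 Å, is shorter than C5-C4, 2.20 Å.

Lengths alone leave open how far each bond has come, and for that we need a second yardstick: bond orders are Wiberg bond orders in the IAO basis and charges are IAO charges, at B3LYP-D3(BJ)/def2-SVP. The two breaking bonds show a C5-C4 bond order of 0.35 at the transition state and a C2-C4 bond order of 0.45. Along the chain of four carbons we find a C5-C9 bond order of 1.43, a C6-C2 bond order of 1.34 and a C9-C6 bond order of 1.37. The departing carbonyl group has a C4-O8 bond order of 2.25. The charge on its carbon goes from 0.39 e on C4 at the reactant end of the path to 0.21 e on C4 at the transition state.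

Last comes the question of the overall look of the saddle. C5-C4 has covered 63% of the way to its product bond order, and C2-C4 has covered 54% of the way to its product bond order. The two breaking bonds have made 58% of their change in bond order on average. The blind forecast that the transition state would be central holds: the transition state is central.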